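Student: How high is the barrier for this rearrangement, and from where is it counted?

Tutor: Start with the structure, `CC(=O)N/[CH:7]=[CH:6]/[O:3][CH2:2]/[CH:4]=[CH:9]/C`. O3 links two pieces. On one side stands a vinyl unit, C6 and C7, and C7 carries the nitrogen of an acetamide group. On the other side stands an allyl unit, C2, C4 and C9, and C9 carries a methyl group. To reach `CC(=O)N[C@@H:7]([C@H:9](C)[CH:4]=[CH2:2])[CH:6]=[O:3]`, C7-C9 forms and O3-C2 breaks. C6-O3 rises to a double bond, which gives the aldehyde, and C2-C4 rises to a double bond, which gives the vinyl end. C7-C6 drops to a single bond, and C4-C9 drops to a single bond. At the saddle point the reacting atoms form a ring of six atoms in a chair shape.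

What would one say from the structures alone? The forecaster reasoned that the amide nitrogen on C7 feeds electron density into the end that makes the new bond, and it expected a barrier below that of the unsubstituted ether. It thought that the methyl group on C9 would take back part of this help. For the reaction energy, the forecaster reasoned that gaining a carbonyl group should pull the step downhill. It expected the loss of conjugation between nitrogen and the double bond to trim that gain, and it thought that the less substituted new alkene would trim it too.

Now the energies, with their convention stated once: unless something else is named, an energy here is an electronic energy at ωB97M-V/def2-TZVP on geometries from B3LYP-D3(BJ)/def2-SVP in the gas phase, and a barrier is counted from the reactant at its lowest located minimum. For this saddle point the calculation finds a barrier of 30.5 kcal/mol in electronic energy above the reactant at its lowest located minimum at ωB97M-V/def2-TZVP//B3LYP-D3(BJ)/def2-SVP in the gas phase. Against that number, the blind forecast of 27.0 kcal/mol for the barrier in electronic energy above the reactant at its lowest located minimum at ωB97M-V/def2-TZVP//B3LYP-D3(BJ)/def2-SVP in the gas phase came out 3.5 kcal/mol too low. The step ends with a reaction energy in electronic energy between the separate, relaxed molecules of the two sides at ωB97M-V/def2-TZVP//B3LYP-D3(BJ)/def2-SVP in the gas phase that comes to -18.8 kcal/mol. The blind forecast of -15.0 kcal/mol for the reaction energy in electronic energy between the separate, relaxed molecules of the two sides at ωB97M-V/def2-TZVP//B3LYP-D3(BJ)/def2-SVP in the gas phase came out 3.8 kcal/mol too high.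

There is another starting point for the count. Followed back from the saddle point, the path gives a barrier of 28.3 kcal/mol in electronic energy above the minimum at the reactant end of the path at ωB97M-V/def2-TZVP//B3LYP-D3(BJ)/def2-SVP in the gas phase.

Next, keep the geometries and change the level: the barrier in electronic energy above the reactant at its lowest located minimum in the gas phase, always with the saddle point and the minima on both sides as optimised at B3LYP-D3(BJ)/def2-SVP, comes to 23.8 kcal/mol at B3LYP-D3(BJ)/def2-SVP, 27.8 kcal/mol at B3LYP/6-31G(d), 26.1 kcal/mol at PBE0-D3(BJ)/def2-TZVP, 31.6 kcal/mol at ωB97X-D/def2-SVP and 30.5 kcal/mol at ωB97M-V/def2-TZVP. As shifts against the level of the geometry, set against B3LYP-D3(BJ)/def2-SVP, PBE0-D3(BJ)/def2-TZVP//B3LYP-D3(BJ)/def2-SVP raises the barrier, counted from the reactant at its lowest located minimum, by 2.3 kcal/mol, both in electronic energy in the gas phase. In the same way, set against B3LYP-D3(BJ)/def2-SVP, B3LYP/6-31G(d)//B3LYP-D3(BJ)/def2-SVP raises the barrier, counted from the reactant at its lowest located minimum, by 4.0 kcal/mol, both in electronic energy in the gas phase. Finally, set against B3LYP-D3(BJ)/def2-SVP, ωB97X-D/def2-SVP//B3LYP-D3(BJ)/def2-SVP raises the barrier, counted from the reactant at its lowest located minimum, by 7.8 kcal/mol, both in electronic energy in the gas phase.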